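`CC[C:7](=O)[CH:9]=[O:6]`

Two carbonyl groups sit side by side in the reactant: the reacting carbon C7 carries an ethyl group and a ketone oxygen, and the reacting carbon C9 carries one hydrogen and the aldehyde oxygen O6. The step as drawn is `CC[C:7](=O)[CH:9]=[O:6]>>CC[C:7](=O)[O+:6]=[CH-:9]`.

A carbon-oxygen bond forms and a carbon-carbon bond breaks: this step and the other members of its class, steps that start from one molecule, taken from two public data sets and computed anew, share this pattern of bonds. In the steps of one class the same bonds change and the same ones share an atom; the members have at most 9 non-hydrogen atoms.

Which bonds change, and between which atoms? In the reactant C7 is bonded directly to C9, O6 is bonded to C9 alone, by a double bond, and no atom is drawn with a formal charge. In this step C7-O6 forms and C7-C9 breaks, all within the one molecule.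

What shape do the reacting atoms take on the path? At the saddle point C7, C9 and O6 form a ring of three atoms.

What is new in the product? O6 is bonded to both C7 and C9 and bears a positive formal charge, and C9 bears a negative formal charge. C7 now holds two oxygens and the ethyl group.

Electronic energies in the gas phase, barriers from the minimum at the reactant end of the path; both levels on geometries from B3LYP-D3(BJ)/def2-SVP.

The barrier of this step: 66.0 kcal/mol at M06-2X/def2-TZVP; 65.4 kcal/mol at ωB97M-V/def2-TZVP; the move, -0.6 kcal/mol. For that change the class's median is -0.8 kcal/mol over 46 steps computed alike; eight of ten lie between -3.0 kcal/mol and +0.3 kcal/mol; this step lies inside that span. The class's median move, -0.8 kcal/mol, is smaller than the allowance, so it is the allowance that counts; what carries over to a next step computed alike is the barrier at M06-2X/def2-TZVP plus the class's median, with an allowance of 2.2 kcal/mol, as an estimate of the barrier at ωB97M-V/def2-TZVP: eight of ten or more of the counted steps lay inside. If nothing is added, this step's barrier at M06-2X/def2-TZVP is 0.6 kcal/mol off the one at ωB97M-V/def2-TZVP; the class's median added gives a sum of 65.2 kcal/mol, 0.2 kcal/mol away: within the allowance. This step is itself among the 46 steps counted.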